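`FC(F)(F)[C:2]([CH:7]=[CH2:1])=[CH2:3].O=[N+]([O-])[CH:8]=[CH2:4]`

What happens to the barrier of this ring closure when the group on C8 is nitro in one case and dimethylcarbamoyl in the other?

Let us begin with the drawings. Both reactions start from the same diene, `[CH2:1]=[CH:7][C:2](=[CH2:3])C(F)(F)F`, with a trifluoromethyl group on C2 and methylene ends at C1 and C3. The partner is `[CH2:4]=[CH:8][N+](=O)[O-]` in the nitro member and `[CH2:4]=[CH:8]C(=O)N(C)C` in the dimethylcarbamoyl member. Each partner has a methylene end, C4, and a carbon, C8, that carries the group. The varied group therefore sits directly on an atom that gains a bond.

The forecaster reasoned that the nitro group would draw charge out of the alkene and strongly pull down its empty orbital. The forecaster judged that the dimethylcarbamoyl group would be a much weaker activator because its nitrogen would push density back into the carbonyl. The forecaster concluded that the nitro member should have the lower barrier, and it guessed a figure for the gap between the two.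

Barriers are counted from the separated molecules; unless something else is named they are given in electronic energy, in the gas phase, at ωB97M-V/def2-TZVP//B3LYP-D3(BJ)/def2-SVP. On the order of the two members: the blind forecast that the nitro member would have the lower barrier does not hold: the barrier in electronic energy above the separated molecules at ωB97M-V/def2-TZVP//B3LYP-D3(BJ)/def2-SVP in the gas phase for the nitro member, 14.9 kcal/mol, is higher than that for the dimethylcarbamoyl member, 13.7 kcal/mol. The blind forecast of 6.0 kcal/mol for the gap by which the nitro member would lie below the other, both barriers taken in electronic energy above the separated molecules at ωB97M-V/def2-TZVP//B3LYP-D3(BJ)/def2-SVP in the gas phase, came out 7.2 kcal/mol too large. Between the two members, the barrier in electronic energy above the separated molecules at ωB97M-V/def2-TZVP//B3LYP-D3(BJ)/def2-SVP in the gas phase of the nitro member lies 1.2 kcal/mol above that of the dimethylcarbamoyl member.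

Now let us look at the transition state of each member. Charges are IAO charges and bond orders are Wiberg bond orders in the IAO basis, at B3LYP-D3(BJ)/def2-SVP. Two bonds form: C3-C8 at the carbon that carries the group, and C1-C4 at the methylene end of the partner. Take the nitro member and then the dimethylcarbamoyl member: C1-C4 at the transition state of the nitro member, 2.18 Å, is shorter than C3-C8, 2.40 Å, and C3-C8 at the transition state of the dimethylcarbamoyl member, 2.41 Å, is longer than C1-C4, 2.15 Å. The two members are about the same in the C1-C4 distance, the C3-C8 distance, the charge on C1, the charge on C3 and the charge on C4, all at the transition state. The transition state is early in both members.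

The atom that carries the varied group is C8, and there the charge on C8 at the transition state of the dimethylcarbamoyl member, -0.19 e, is more negative than that at the transition state of the nitro member, -0.11 e.

The ring of six atoms is closed in `O=[N+]([O-])[C@H]1CCC=C(C(F)(F)F)C1` for the nitro member and in `CN(C)C(=O)[C@H]1CCC=C(C(F)(F)F)C1` for the dimethylcarbamoyl member. The reaction energy in electronic energy between the separate, relaxed molecules of the two sides at ωB97M-V/def2-TZVP//B3LYP-D3(BJ)/def2-SVP in the gas phase for the dimethylcarbamoyl member, -51.3 kcal/mol, is higher than that for the nitro member, -53.3 kcal/mol.

A second pair of barriers comes from the method behind the geometries, where the barrier in electronic energy above the separated molecules at B3LYP-D3(BJ)/def2-SVP in the gas phase for the nitro member, 7.8 kcal/mol, is higher than that for the dimethylcarbamoyl member, 6.3 kcal/mol.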